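Which bonds are made and broken in the step `C[Se@:6](=[O:7])[CH2:4][CH2:2]C1CC1>>C[Se:6][OH:7].C1CC1[CH:2]=[CH2:4]`, and how high is its barrier?

The step drawn here, read from left to right, is a selenoxide syn elimination.

One bond has to be made, H2-O7, and two have to be broken, H2-C2 and C4-Se6, while C2-C4 rises to a double bond.

The reactant `C[Se@:6](=[O:7])[CH2:4][CH2:2]C1CC1` is one neutral molecule with three groups drawn on the selenium atom Se6: a methyl group, the oxygen O7 joined by a double bond, and the methylene carbon C4. The drawing gives Se6 a defined stereo configuration. C4 is joined to C2, a second methylene carbon, which carries a cyclopropyl group and two hydrogens, one of them the named H2. The cyclopropyl group is a three-membered carbon ring, attached to C2 through one of its carbons, and it is drawn intact on both sides of the arrow. The methyl group likewise stays on Se6 on both sides.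

Five atoms carry the changes, and in the reactant they form one connected chain: O7 is bonded to Se6, Se6 to C4, C4 to C2, and C2 to H2. O7 and H2 stand at the two ends of this chain, and the new H2-O7 bond joins those ends. The two bonds that break lie inside the chain, and C2-C4 lies between them.

Two neutral molecules stand on the right of the arrow. In `C[Se:6][OH:7]`, O7 now bears the former H2, and Se6 bears the methyl group and O7, with the selenium-oxygen bond drawn single. In `[CH2:4]=[CH:2]C1CC1`, the new double bond joins C2 and C4: C2 bears the cyclopropyl group and one hydrogen, and C4 bears two hydrogens.

Counted from the reactant at its lowest located minimum; in this class one molecule passes through the saddle point; all at B3LYP-D3(BJ)/def2-SVP, geometries and harmonic frequencies too, as an ideal gas at 298.15 K and 1 atm.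

The Gibbs free energy of activation is the electronic barrier plus the changes in zero-point energy and thermal enthalpy, plus the entropy term, which is minus the temperature times the change in entropy.

The barrier goes from 19.5 kcal/mol in electronic energy to 15.5 kcal/mol in free energy: by -4.0 kcal/mol.

One molecule keeps its translation and nearly all its rotation: the entropy term alone comes to -0.2 kcal/mol.

69 reactions of the class are counted: their median correction is -3.6 kcal/mol, and four of five run from -4.3 kcal/mol to -3.0 kcal/mol; here it lies inside that range.

For a further reaction of the class: its electronic barrier less 3.6 kcal/mol, margin 0.7 kcal/mol: enough in at least four of five counted reactions.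

For this reaction the median correction gives 15.9 kcal/mol, the computed barrier 15.5 kcal/mol: a gap of 0.4 kcal/mol, inside the margin. With the geometries unchanged, a better level, ωB97M-V/def2-TZVP, gives this step an electronic barrier of 27.3 kcal/mol.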